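The methylsulfonyl member: `CS(=O)(=O)/[CH:8]=[CH:3]/C.CC(C)[C:1](=[O:4])[O:7][OH:9]>>CS(=O)(=O)[C@H:8]1[C@H:3](C)[O:9]1.CC(C)[C:1]([OH:4])=[O:7]`

The trifluoromethoxy member: `C/[CH:3]=[CH:8]/OC(F)(F)F.CC(C)[C:1](=[O:4])[O:7][OH:9]>>C[C@@H:3]1[C@@H:8](OC(F)(F)F)[O:9]1.CC(C)[C:1]([OH:4])=[O:7]`

Taken from left to right as drawn, the one reaction is an epoxidation of an alkene by a peracid (the Prilezhaev reaction) and so is the other.

Single change between the two: the methylsulfonyl member has a methylsulfonyl group on C8, and the trifluoromethoxy member has a trifluoromethoxy group there. In the methylsulfonyl member, C8 is bonded to the sulfur of the group; in the trifluoromethoxy member, it is bonded to the group's oxygen. Left-hand side, both members: an alkene with C3 and C8 as its double-bonded carbons, plus the same peracid, with the chain C1, O7, O9, H9 and with O4 double-bonded to C1. Right-hand side, both members: an epoxide, a three-membered ring of two carbons and one oxygen, plus a carboxylic acid. New on the right: C3-O9, C8-O9 and H9-O4. Gone from the left: O9-H9 and O9-O7. O9 is now the ring oxygen, and the former H9 now sits on O4. C3-C8 drops to a single bond, C1-O4 drops to a single bond, and O7-C1 rises to a double bond. Position of the changed group: directly on an atom whose bonds change. On the left-hand side, it stands on C8 of the double bond; on the right-hand side, it stands on C8 of the ring, whose other members are C3 and O9.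

Lower means further towards the negative; at 1.0 kcal/mol or less apart, two reaction energies are too close to call; either member's reaction energy is a difference between the separate, relaxed molecules of the two sides: right-hand side less left-hand side; the reaction energies compared are electronic ones, for the gas phase; the four numbers rest on the structures optimised at B3LYP-D3(BJ)/def2-SVP.

At M06-2X/def2-TZVP the reaction energy of the methylsulfonyl member is -52.2 kcal/mol and that of the trifluoromethoxy member -56.3 kcal/mol; the two differ by 4.1 kcal/mol, with the trifluoromethoxy member the lower.

The methylsulfonyl member has a reaction energy of -48.8 kcal/mol at ωB97M-V/def2-TZVP, the trifluoromethoxy member one of -53.5 kcal/mol: the trifluoromethoxy member is lower in reaction energy by 4.7 kcal/mol.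

The difference, the trifluoromethoxy member's reaction energy less the methylsulfonyl member's, is itself a reaction energy: that of a formal exchange, the trifluoromethoxy member's reaction run forwards and the methylsulfonyl member's run backwards.

The shifts from M06-2X/def2-TZVP to ωB97M-V/def2-TZVP are +3.4 kcal/mol (the methylsulfonyl member) and +2.8 kcal/mol (the trifluoromethoxy member): the difference goes from -4.1 kcal/mol to -4.7 kcal/mol, a change of 0.6 kcal/mol.

Within the class (570 counted pairs from 412 reactions), the median shift of a reaction energy is 3.1 kcal/mol in size, the median change of a difference 0.1 kcal/mol; eight in ten differences change by 0.4 kcal/mol or less; of 315 pairs with a lower member at M06-2X/def2-TZVP, that member is still the lower at ωB97M-V/def2-TZVP in 292, the other one in none, and the call is too close in 23; this pair was itself counted.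

For a pair of the class that was not counted, no correction is applied: the difference at M06-2X/def2-TZVP is taken over at ωB97M-V/def2-TZVP, and eight times out of ten that misses by 0.4 kcal/mol or less; the lower member stays the lower in 292 of 315 pairs that can be ranked; the 0.1 kcal/mol of a difference compares with 3.1 kcal/mol for a reaction energy on its own: at least double; agreement between the two settings is counted; the accuracy of either level is a separate matter.

This pair's own difference changes by 0.6 kcal/mol between the two settings, outside the rule's 0.4 kcal/mol; the trifluoromethoxy member stays the lower member, at M06-2X/def2-TZVP and at ωB97M-V/def2-TZVP.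

How often such an estimate holds was counted on some computed cases of the class; for further cases it may hold less often.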